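The forecaster had the structures, the bonds that change, the level, the medium and the question; it had no number from the calculation. The step before it was this one: `C[C:2]1(C)[CH:6]=[CH:4][CH:3]=[C:5](c2ccc([N+](=O)[O-])cc2)[S:1]1>>C[C:2](C)=[CH:6]/[CH:4]=[CH:3]\[C:5](c1ccc([N+](=O)[O-])cc1)=[S:1]`. The step drawn here, read from left to right, is a six-electron ring opening of a 2H-thiopyran, in which the bond from sulfur to the saturated ring carbon breaks, to an open-chain thiocarbonyl compound with a cis middle double bond. What can be read from the drawing? The six-membered ring of the reactant holds S1, C2, C6, C4, C3 and C5. C2 carries two methyl groups, and C5 carries a para-nitrophenyl group. S1-C2 breaks. C2-C6, C4-C3 and S1-C5 each rise to a double bond, while C6-C4 and C3-C5 each drop to a single bond.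

What the drawing withholds is the energy and the geometry of the path. Three things have to be known: how high the barrier stands, how long S1-C2 is at the saddle point, and where that point lies on the path.

The forecaster reasoned that a carbon-sulfur bond would cost less to stretch than a carbon-oxygen bond. The two methyl groups on C2 should lower that cost further and should steady the new C2-C6 double bond. The forecaster expected the nitrophenyl group to steady the thiocarbonyl group forming at C5. The barrier should therefore lie under that of the oxygen analogue. The forecaster guessed the S1-C2 distance by adding a stretch to an ordinary carbon-sulfur single bond. The forecaster judged a thiocarbonyl group to be a poor double bond next to the cyclic diene it replaces. The step should then be mildly uphill, and the saddle point should sit midway along the path.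

Before any height can be trusted, one must ask what is being counted. Unless something else is named, an energy here is an electronic energy at ωB97M-V/def2-TZVP on geometries from B3LYP-D3(BJ)/def2-SVP in the gas phase, and a barrier is counted from the reactant at its lowest located minimum. The calculation finds a barrier of 31.2 kcal/mol in electronic energy above the reactant at its lowest located minimum at ωB97M-V/def2-TZVP//B3LYP-D3(BJ)/def2-SVP in the gas phase. The blind forecast of 27.0 kcal/mol for the barrier in electronic energy above the reactant at its lowest located minimum at ωB97M-V/def2-TZVP//B3LYP-D3(BJ)/def2-SVP in the gas phase was 4.2 kcal/mol too low.

What of the far end of the step? Next comes a reaction energy of 19.2 kcal/mol in electronic energy between the separate, relaxed molecules of the two sides at ωB97M-V/def2-TZVP//B3LYP-D3(BJ)/def2-SVP in the gas phase.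

How much must the breaking bond stretch? The optimised structures have S1-C2 measuring 1.86 Å at the reactant end of the path, and then S1-C2 measuring 2.65 Å at the transition state. The forecast of 2.35 Å for S1-C2 was 0.30 Å too short.

A distance says nothing directly about the electrons, so two other measures have to be brought in. Bond orders are Wiberg bond orders in the IAO basis and charges are IAO charges, at B3LYP-D3(BJ)/def2-SVP. What happens at the two ends of the breaking bond? Sulfur comes first, with 0.14 e on S1 at the reactant end of the path, and then -0.09 e on S1 at the transition state. The carbon end shows 0.00 e on C2 at the reactant end of the path, and then 0.14 e on C2 at the transition state.

How much of the bonding has changed by the saddle point? The bond that breaks shows a bond order of 0.28 for S1-C2. S1-C2 has covered 74% of the way to its product bond order. Three other bonds show a bond order of 1.47 for S1-C5, a bond order of 1.45 for C2-C6 and a bond order of 1.44 for C4-C3. The two bonds drawn double in the ring show a bond order of 1.37 for C6-C4 and a bond order of 1.34 for C3-C5. As for the place of the saddle point on the path, the blind forecast that the transition state would be central does not hold: the saddle point is late.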